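`C1CC1[CH2:4][OH:3].CC/[CH:8]=[N:5]/C`

Question: what does putting a difluoromethyl group in place of a cyclopropyl group on C4 do to the barrier and the transition state of the double hydrogen transfer from an alcohol to an imine?

In the drawn reaction `C1CC1[CH2:4][OH:3].CC/[CH:8]=[N:5]/C>>C1CC1[CH:4]=[O:3].CC[CH2:8][NH:5]C`, C4 bears O3, H4 and the cyclopropyl group. In the other member the alcohol is `[OH:3][CH2:4]C(F)F`, with a difluoromethyl group in that place, and the imine `CC/[CH:8]=[N:5]/C` is common to both. H4 moves from C4 to C8, and H3 moves from O3 to N5. Two bonds form, H4-C8 and H3-N5, and two break, H4-C4 and O3-H3. C4-O3 gains double-bond character and C8-N5 drops to a single bond. The changed group therefore sits directly on an atom that loses a bond.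

The forecaster pictured H4 leaving C4 as a hydride. It reasoned that this half would be the demanding part. A cyclopropyl group should support the electron-poor C4 and the forming carbonyl. A difluoromethyl group should pull electron density from C4 and should make H4 harder to deliver. The forecaster thought that the fluorines would help the proton transfer slightly and that the hydride half would outweigh this help. It concluded that the cyclopropyl member would have the lower barrier and that the gap would be clear.

The setting, unless another is named: electronic energy, ωB97M-V/def2-TZVP//B3LYP-D3(BJ)/def2-SVP, the gas phase, with a barrier measured from the separated molecules. On the order of the two barriers, the blind forecast that the cyclopropyl member would have the lower barrier does not hold: the barrier in electronic energy above the separated molecules at ωB97M-V/def2-TZVP//B3LYP-D3(BJ)/def2-SVP in the gas phase for the cyclopropyl member, 29.2 kcal/mol, is higher than that for the difluoromethyl member, 27.6 kcal/mol. The blind forecast of 4.0 kcal/mol for the gap by which the cyclopropyl member would lie below the other, both barriers taken in electronic energy above the separated molecules at ωB97M-V/def2-TZVP//B3LYP-D3(BJ)/def2-SVP in the gas phase, came out 5.6 kcal/mol too large. In the calculation, the barrier in electronic energy above the separated molecules at ωB97M-V/def2-TZVP//B3LYP-D3(BJ)/def2-SVP in the gas phase of the cyclopropyl member lies 1.6 kcal/mol above that of the difluoromethyl member.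

The bond orders are of Wiberg's kind, in the IAO basis, at B3LYP-D3(BJ)/def2-SVP. Start with H4, the hydrogen on the carbon that bears the changed group. The calculation finds that the two members are about the same in the H4-C8 distance, the H4-C4 distance, the share of its change in bond order that H4-C8 has made and the share of its change in bond order that H4-C4 has made, all at the transition state. Then comes H3, passing from O3 to N5. In the optimised structures, O3-H3 at the transition state of the difluoromethyl member, 1.52 Å, is longer than that bond at the transition state of the cyclopropyl member, 1.36 Å, and H3-N5 at the transition state of the difluoromethyl member, 1.09 Å, is shorter than that bond at the transition state of the cyclopropyl member, 1.15 Å. In terms of bond order, the share of its change in bond order that O3-H3 has made at the transition state of the cyclopropyl member, 64%, is smaller than that at the transition state of the difluoromethyl member, 75%, and the share of its change in bond order that H3-N5 has made at the transition state of the difluoromethyl member, 73%, is larger than that at the transition state of the cyclopropyl member, 63%. Within the cyclopropyl member, O3-H3 is further along than H4-C4 at the transition state of the cyclopropyl member. For the difluoromethyl member, at the transition state of the difluoromethyl member, H4-C4 is less advanced than O3-H3. Along the path, the transition state is central in both members.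

For the two sides of the reaction, the reaction energy in electronic energy between the separate, relaxed molecules of the two sides at ωB97M-V/def2-TZVP//B3LYP-D3(BJ)/def2-SVP in the gas phase for the difluoromethyl member, 5.3 kcal/mol, is higher than that for the cyclopropyl member, -5.6 kcal/mol. Recounted on the same structures, the barrier in electronic energy above the separated molecules at B3LYP-D3(BJ)/def2-SVP in the gas phase for the cyclopropyl member, 19.5 kcal/mol, is higher than that for the difluoromethyl member, 16.9 kcal/mol.

Does the O3-H3 distance at the transition state go along with the barrier here?

In this pair the lower barrier in electronic energy above the separated molecules at ωB97M-V/def2-TZVP//B3LYP-D3(BJ)/def2-SVP in the gas phase goes with the longer O3-H3 distance at the transition state.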